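`N[C:7](C1C[CH2:4][C:1](O)([OH:8])C1)=[O:3]`

On the five-membered carbon ring of the reactant, C1 carries two hydroxyl groups, one of them O8-H8, and its neighbour C4 is a ring methylene; the other neighbour of C1 is a second methylene, and the ring carbon beyond that one carries a primary amide group, whose carbon is C7. The step as drawn is `N[C:7](C1C[CH2:4][C:1](O)([OH:8])C1)=[O:3]>>N[C:7]1([OH:3])C(C[C:1](O)=[O:8])C[CH2:4]1`. A carbon-carbon bond forms, a hydrogen-oxygen bond forms, a carbon-carbon bond breaks, a hydrogen-oxygen bond breaks, a carbon-oxygen single bond becomes a double bond and a carbon-oxygen double bond becomes a single bond: this step and the other members of its class, steps that start from one molecule, taken from two public data sets and computed anew, share this pattern of bonds. In the steps of one class the same bonds change and the same ones share an atom; the members have at most 10 non-hydrogen atoms.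

The reactant is a cyclopentane with two hydroxyl groups on one ring carbon and an amide on another. C7 stands outside the ring and bears the amino group, the doubly bonded O3 and its bond to the ring. C4 bears two hydrogens. From C4, the way to C7 runs through a further ring methylene and then through the ring carbon that carries the amide. H8 passes from one oxygen to the other: O8-H8 breaks and O3-H8 forms. C4 changes its carbon partner: C1-C4 breaks, which opens the five-membered ring, and C4-C7 forms. C1-O8 rises to a double bond, and C7-O3 drops to a single bond. At the saddle point the reacting atoms C1, C4, C7, O3, H8 and O8 form a ring of six atoms. The product has a new four-membered carbon ring, closed by C4-C7. In that ring C7 bears the amino group and the new hydroxyl group O3-H8. C1 is now the carbon of a carboxylic acid group, with its hydroxyl group and the doubly bonded O8, and a methylene links it to the ring carbon next to C7.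

B3LYP-D3(BJ)/def2-SVP for energies, geometries and harmonic frequencies alike, an ideal gas at 298.15 K and 1 atm; in this class one molecule passes through the saddle point, and barriers count from the minimum at the reactant end of the path. A Gibbs free energy of activation adds to the electronic barrier the changes in zero-point energy, thermal enthalpy and, times minus the temperature, entropy. This step's barrier: 65.9 kcal/mol in electronic energy, 63.7 kcal/mol in free energy; the correction is -2.2 kcal/mol. 162 of this class's steps give a median correction of -2.6 kcal/mol; their middle four fifths span -4.0 kcal/mol to -1.5 kcal/mol; the step told here lies inside that range. A margin of 1.4 kcal/mol around the electronic barrier less 2.6 kcal/mol took in at least four in five of these steps: keep it for a further step. What the median correction gives here, 63.3 kcal/mol, misses the computed 63.7 kcal/mol by 0.4 kcal/mol: inside the margin. This step's electronic barrier is better taken from ωB97M-V/def2-TZVP, which on the same geometries gives 73.4 kcal/mol.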